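`Br[C:3]#[N+:1][O-:7].COC(=O)[C:9](C(F)(F)F)=[O:5]`

Notes to self, so I can find this again. Bromine sits on C3 of `Br[C:3]#[N+:1][O-:7]`, and N1 stands between C3 and O7, with N1 formally plus and O7 formally minus. In `COC(=O)[C:9](C(F)(F)F)=[O:5]` the carbonyl carbon C9 carries a trifluoromethyl group and a methyl ester group, and O5 is its carbonyl oxygen. The whole step as drawn: `Br[C:3]#[N+:1][O-:7].COC(=O)[C:9](C(F)(F)F)=[O:5]>>COC(=O)[C@:9]1(C(F)(F)F)[O:7][N:1]=[C:3](Br)[O:5]1`. C3-O5 and O7-C9 form, and that closes a five-membered ring of C9, O7, N1, C3 and O5. O5-C9 drops to a single bond. C3-N1 is drawn triple on the left and double on the right. The step drawn here, read from left to right, is a 1,3-dipolar cycloaddition of a nitrile oxide to a carbonyl group.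

Open questions: how high is the saddle point, what happens to that figure from one kind of energy to the next, and where does the count start?

The level is ωB97M-V/def2-TZVP//B3LYP-D3(BJ)/def2-SVP in the gas phase and the energies are given in electronic energy, unless something else is named; a barrier is counted from the separated molecules. The calculation gives a barrier in electronic energy above the separated molecules at ωB97M-V/def2-TZVP//B3LYP-D3(BJ)/def2-SVP in the gas phase that comes to 4.7 kcal/mol.

Now up the ladder of energy kinds. The next rung holds a barrier in electronic energy with zero-point energy above the separated molecules at ωB97M-V/def2-TZVP//B3LYP-D3(BJ)/def2-SVP in the gas phase that comes to 5.3 kcal/mol. Then comes a barrier in enthalpy above the separated molecules at ωB97M-V/def2-TZVP//B3LYP-D3(BJ)/def2-SVP in the gas phase that comes to 4.5 kcal/mol. On to free energy: going from electronic energy to free energy (harmonic, 1 atm) at B3LYP-D3(BJ)/def2-SVP in the gas phase raises the barrier, counted from the separated molecules, by 13.4 kcal/mol. The same saddle point stands at a barrier in free energy (harmonic, 1 atm) above the separated molecules at ωB97M-V/def2-TZVP//B3LYP-D3(BJ)/def2-SVP in the gas phase that comes to 18.1 kcal/mol.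

Reminder on low modes after Grimme: each vibration's entropy is placed between that of a harmonic oscillator and that of a free rotor, the softer the vibration the closer to the rotor, while zero-point energy and enthalpy stay harmonic. That treatment yields a barrier in free energy (low modes after Grimme, 1 atm) above the separated molecules at ωB97M-V/def2-TZVP//B3LYP-D3(BJ)/def2-SVP in the gas phase that comes to 18.2 kcal/mol. Last comes the standard state, with a barrier in free energy (low modes after Grimme, 1 M) above the separated molecules at ωB97M-V/def2-TZVP//B3LYP-D3(BJ)/def2-SVP in the gas phase that comes to 16.3 kcal/mol. The harmonic treatment in that standard state has a barrier in free energy (harmonic, 1 M) above the separated molecules at ωB97M-V/def2-TZVP//B3LYP-D3(BJ)/def2-SVP in the gas phase that comes to 16.2 kcal/mol.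

So far every count has started from the separated molecules. Where else can the count start? The saddle point also stands at a barrier in electronic energy above the complex of the two partners at ωB97M-V/def2-TZVP//B3LYP-D3(BJ)/def2-SVP in the gas phase that comes to 12.0 kcal/mol. Counted from the complex of the two partners the barrier in electronic energy at B3LYP-D3(BJ)/def2-SVP in the gas phase is 9.2 kcal/mol higher than counted from the separated molecules. The depth of the complex is no sharp number here: in a double-zeta basis close partners borrow each other's basis functions, and that lowers both the complex and the transition state by a few kcal/mol against the separated molecules. With the low-mode treatment, the complex as zero yields a barrier in free energy (low modes after Grimme, 1 atm) above the complex of the two partners at ωB97M-V/def2-TZVP//B3LYP-D3(BJ)/def2-SVP in the gas phase that comes to 13.2 kcal/mol.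

Where does the step lead? To the ring `COC(=O)[C@]1(C(F)(F)F)ON=C(Br)O1`. The path has a reaction energy of -29.4 kcal/mol in electronic energy between the minima at the two ends of the path at B3LYP-D3(BJ)/def2-SVP in the gas phase. The step has a reaction energy of -39.5 kcal/mol in electronic energy between the minima at the two ends of the path at ωB97M-V/def2-TZVP//B3LYP-D3(BJ)/def2-SVP in the gas phase.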